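Bonds to make and break in `COC(OC)[C:6]#[N+:1][S-:3].C[C:9]#[C:7]C=O>>COC(OC)[c:6]1[n:1][s:3][c:9](C)[c:7]1C=O`: C6-C7 and S3-C9 form, and no bond breaks outright. The rest of the bookkeeping lies in the order of two bonds. C6-N1 is drawn as a triple bond on the left and as a ring bond on the right, and the same goes for C7-C9.

Now the partners, one at a time. The left one is the nitrile sulfide `COC([C:6]#[N+:1][S-:3])OC`, a three-atom chain running C6, N1, S3, with a formal plus on N1 and a formal minus on S3. C6 carries a carbon bearing two methoxy groups, and none of the bonds in that group change. The right one is the alkyne aldehyde `C[C:9]#[C:7]C=O`, where C7 carries the formyl group and C9 carries the methyl group.

Which atom meets which? Read the labels: the carbon end of the chain, C6, bonds to C7, and the sulfur end, S3, bonds to C9. Three atoms from one partner and two from the other close the ring of the isothiazole `COC(OC)[c:6]1[n:1][s:3][c:9](C)[c:7]1C=O`. This drawn product is a five-membered ring that runs C6, N1, S3, C9, C7 and back to C6. The bond between nitrogen and sulfur stays in place, now as part of the ring, and the formal charges are gone. In the product the formyl group on C7 stands next to the carbon bearing the acetal group, and the methyl group on C9 stands next to sulfur.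

So the whole change at the reacting atoms is clear from the drawings. Next question: how high is the barrier of this step?

No structure was relaxed in a solvent: each number there rests on single points at the gas-phase geometries and is set against the gas phase; energies are electronic, at B3LYP-D3(BJ)/def2-SVP, the barrier counted from the complex of the two partners; 0.5 kcal/mol or less counts as about the same.

In the calculation the step has a barrier of 11.1 kcal/mol in the gas phase.

Acetonitrile raises the barrier by 0.4 kcal/mol in the conductor-like model and raises it by 0.6 kcal/mol in SMD: the first counts as about the same as in the gas phase.

Toluene raises the barrier by 0.2 kcal/mol in the conductor-like model and raises it by 0.5 kcal/mol in SMD: both count as about the same as in the gas phase.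

Between the two solvents in the conductor-like model the barrier differs by 0.2 kcal/mol, which counts as about the same.

Charges are IAO charges.

The labelled atoms are C6, N1 and S3 of the nitrile sulfide chain and the alkyne carbons C7 and C9; at them C6-C7 and S3-C9 form, while C6-N1 and C7-C9 go from drawn triple bonds to ring bonds.

The labelled atoms bear about as much charge, whatever its sign, at the transition state as at the reactant end of the path.

In every 100 steps computed alike whose labelled atoms bear about as much charge, signs aside, at the transition state, acetonitrile in the conductor-like model lowers the barrier in 48, raises it in 17 and leaves it about the same in 35: this step belongs to the 35 with about the same barrier; in SMD acetonitrile raises this step's barrier.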